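`c1csc([C:6]#[N+:3][O-:9])c1.C[Se][CH:2]=[CH2:1]`

Two bonds have to be made, C6-C2 and O9-C1, in this reaction: `c1csc([C:6]#[N+:3][O-:9])c1.C[Se][CH:2]=[CH2:1]>>C[Se][C@@H:2]1[C:6](c2cccs2)=[N:3][O:9][CH2:1]1`. Nothing is drawn as breaking outright. C2-C1 drops to a single bond, and C6-N3 is drawn triple on the left and double on the right. Follow the new connections around and you count C6, N3, O9, C1 and C2: a ring of five atoms, with the thiophene ring on C6 and the methylseleno group on C2. As drawn, from left to right, this step is a 1,3-dipolar cycloaddition of a nitrile oxide to an alkene.

So how high is the saddle point on the way there? Above which starting point? And in which kind of energy? Let's settle the convention now: here the level is ωB97M-V/def2-TZVP//B3LYP-D3(BJ)/def2-SVP in the gas phase, energies are told in electronic energy and a barrier is measured from the separated molecules, save where something else is named. On that footing, you begin with a barrier of 14.9 kcal/mol at ωB97M-V/def2-TZVP//B3LYP-D3(BJ)/def2-SVP in the gas phase, in electronic energy, above the separated molecules.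

Now walk along the kinds of energy. Your next stop is a barrier of 15.5 kcal/mol at ωB97M-V/def2-TZVP//B3LYP-D3(BJ)/def2-SVP in the gas phase, in electronic energy with zero-point energy, above the separated molecules. After that comes a barrier of 15.2 kcal/mol at ωB97M-V/def2-TZVP//B3LYP-D3(BJ)/def2-SVP in the gas phase, in enthalpy, above the separated molecules.

What is a free energy of activation? It is the quantity that enters the rate constant of a step: the gap between the saddle point and its starting state once thermal motion at a given temperature is counted in. For this step you get a barrier of 27.8 kcal/mol at ωB97M-V/def2-TZVP//B3LYP-D3(BJ)/def2-SVP in the gas phase, in free energy (harmonic, 1 atm), above the separated molecules. Change the treatment of the low modes and you arrive at a barrier of 29.0 kcal/mol at ωB97M-V/def2-TZVP//B3LYP-D3(BJ)/def2-SVP in the gas phase, in free energy (low modes after Grimme, 1 atm), above the separated molecules. Change the standard state instead and you read a barrier of 25.9 kcal/mol at ωB97M-V/def2-TZVP//B3LYP-D3(BJ)/def2-SVP in the gas phase, in free energy (harmonic, 1 M), above the separated molecules. Make both changes and the calculation gives a barrier of 27.1 kcal/mol at ωB97M-V/def2-TZVP//B3LYP-D3(BJ)/def2-SVP in the gas phase, in free energy (low modes after Grimme, 1 M), above the separated molecules.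

Where does the count start? Move the zero and you find a barrier of 20.8 kcal/mol at ωB97M-V/def2-TZVP//B3LYP-D3(BJ)/def2-SVP in the gas phase, in electronic energy, above the complex of the two partners. The free energy from that same zero comes to a barrier of 23.0 kcal/mol at ωB97M-V/def2-TZVP//B3LYP-D3(BJ)/def2-SVP in the gas phase, in free energy (harmonic, 1 atm), above the complex of the two partners. How far apart are the two zeros? Counted from the complex of the two partners the barrier in electronic energy at B3LYP-D3(BJ)/def2-SVP in the gas phase is 8.4 kcal/mol higher than counted from the separated molecules. The depth of the complex is no sharp number here: in a double-zeta basis close partners borrow each other's basis functions, and that lowers both the complex and the transition state by a few kcal/mol against the separated molecules.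

And where does the step lead? The step delivers a -45.5 kcal/mol reaction energy at ωB97M-V/def2-TZVP//B3LYP-D3(BJ)/def2-SVP in the gas phase, in electronic energy, between the minima at the two ends of the path. The geometry method shows a -36.5 kcal/mol reaction energy at B3LYP-D3(BJ)/def2-SVP in the gas phase, in electronic energy, between the minima at the two ends of the path.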